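`C[C@H:2]([N:1]=[C:6]=O)[CH2:5]N`

The bonds to account for are C2-C6, C5-N1, C2-C5 and N1-C6, in this reaction: `C[C@H:2]([N:1]=[C:6]=O)[CH2:5]N>>C[C@@H:2]1[C:6](=O)[N:1]1[CH2:5]N`. The bonds that change in this step: a carbon-carbon bond forms, a carbon-nitrogen bond forms, a carbon-carbon bond breaks and a carbon-nitrogen double bond becomes a single bond; the members of its class, steps that start from one molecule, drawn from a public data set and recomputed here, share this pattern. The class takes in which changing bonds share an atom and leaves out all else in a structure; in size the members go up to 10 non-hydrogen atoms.

The reactant is an open-chain isocyanate with no ring and no formal charge. C2 carries a methyl group, one hydrogen, N1 and the methylene carbon C5, and C5 carries a primary amino group, which makes the C5 branch an aminomethyl arm. N1 is bonded to C2 and double-bonded to C6. C6 is the central carbon of the isocyanate group, with a double bond to N1 on one side and a double bond to oxygen on the other. In the reactant, C2 and C6 are two atoms apart, with N1 between them, and C5 and N1 are likewise separated by C2. In the step, C2-C5 breaks and C5-N1 forms, which takes the aminomethyl arm from carbon to nitrogen. C2-C6 forms, and N1-C6 drops to a single bond. At the saddle point the reacting atoms form a ring of four atoms. The product is a three-membered lactam ring of C2, C6 and N1, with the carbonyl oxygen on C6. C2 now bears the methyl group, one hydrogen, N1 and C6, and N1 bears C2, C6 and the aminomethyl arm.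

The two barriers are taken from the minimum at the reactant end of the path; one level serves throughout, B3LYP-D3(BJ)/def2-SVP in the gas phase, for geometries and harmonic frequencies too; in this class one molecule passes through the saddle point. To the electronic barrier is added the change in zero-point energy, the energy that a molecule's vibrations keep even at absolute zero. A correction of -3.5 kcal/mol leads from this step's barrier of 98.9 kcal/mol in electronic energy to 95.4 kcal/mol with zero-point energy. 99 steps of the class are counted: their median correction is -2.4 kcal/mol, and four of five run from -3.3 kcal/mol to -1.5 kcal/mol; this step's correction lies under that range. To estimate a further step of this class, take 2.4 kcal/mol off its electronic barrier and expect to be within 0.9 kcal/mol, as for at least four in five counted steps. 98.9 kcal/mol less 2.4 kcal/mol leaves 96.5 kcal/mol; computed: 95.4 kcal/mol; the gap, 1.1 kcal/mol, lies outside the margin.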